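`C1(=O)N2N(C(=O)C1c1c(cc(C)cc1[C:8]#[CH:3])C#C)CCOCC2.[N-:1]=[N+:4]=[N:2]Cc1ccc(F)cc1`

The bonds to be made are C3-N1 and C8-N2, in the reaction as drawn: `C1(=O)N2N(C(=O)C1c1c(cc(C)cc1[C:8]#[CH:3])C#C)CCOCC2.[N-:1]=[N+:4]=[N:2]Cc1ccc(F)cc1>>c1(ccc(C[n:2]2[c:8]([cH:3][n:1][n:4]2)-c2c(C3C(N4CCOCCN4C3=O)=O)c(C#C)cc(C)c2)cc1)F`. Read left to right, the step is a cycloaddition of an azide to a terminal alkyne that gives the 1,5-triazole. Nothing has to break outright: C3-C8, N2-N4 and N4-N1 all remain in the product, as links of the new ring of C8, C3, N1, N4 and N2. What can a careful reader settle from the drawing? C3 is the terminal alkyne carbon and bears hydrogen. C8 bears the aryl ring. N1 is the terminal azide nitrogen, N4 the central one, and N2 bears the methylene group of the fluorobenzyl azide. On the aryl ring, the carbon next to the one holding C8 carries a ring carbon flanked by two carbonyl groups; the aryl ring also holds a methyl group and another alkyne, which stays untouched in the product.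

These groups raise questions, and the drawing answers none of them. With C8 carrying the aryl ring and C3 only hydrogen, which new bond is the shorter one at the saddle point? How much bond order do the alkyne and azide links keep there? Which partner supplies charge? What is the barrier, and where does the step finish? Both energies and geometries are those of a neural network potential, OrbMol v2. The potential stands in for ωB97M-V/def2-TZVPD. Geometries and energies both include a correction from a small network taught on similar steps at the potential's target DFT level.

Throughout, charges and Wiberg bond orders are those of GFN2-xTB. Now the saddle point. C3-N1 in the transition state, 2.08 Å, is shorter than C8-N2, 2.21 Å. Those distances pair with a C3-N1 bond order of 0.31 in the transition state and a C8-N2 bond order of 0.21. The alkyne link shows a C3-C8 bond order of 2.52. The azide chain shows an N2-N4 bond order of 1.51 and an N4-N1 bond order of 1.99. Does charge move between the partners at this saddle point? The substrate has given up electron density at the transition state, and the fluorobenzyl azide has taken up electron density at the saddle point.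

How long are the new bonds once the ring is finished? The finished ring has C3-N1 at 1.35 Å at the end of the path and C8-N2 at 1.36 Å at the path's end.

Now the energy: how high does the barrier lie? Here, gas-phase electronic energy is meant, counted from the two partners' complex. The calculation shows an activation barrier of 22.9 kcal/mol. Where does the step finish? It comes out with a reaction energy of -70.9 kcal/mol from the first minimum to the last. The start is one located arrangement of the partners, in one conformer, which need not be the lowest.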